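The bonds that have to change in `O[CH:1]=[O:6].C[C:3](N)=[CH2:7]>>C[C@:3]1(N)[O:6][C@H:1](O)[CH2:7]1` are C7-C1, C3-O6, C3-C7 and C1-O6. The steps classed with this one are steps that start from two molecules, taken from a public data set and computed anew; they share one pattern of bonds with it: a carbon-carbon bond forms, a carbon-oxygen bond forms, a carbon-carbon double bond becomes a single bond and a carbon-oxygen double bond becomes a single bond. Of a structure only the changing bonds, and which of them have an atom in common, decide on membership; 10 non-hydrogen atoms is the largest member's size.

What are the two molecules? One is formic acid. Its carbon C1 bears a hydrogen and a hydroxyl group and is double-bonded to the carbonyl oxygen O6. The other is an enamine. Its carbon C3 bears a methyl group and an amino group and is double-bonded to C7, a methylene end.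

Which atoms pair up? The new C7-C1 bond joins that methylene end to the carbon bearing the hydroxyl group. The new C3-O6 bond joins the carbonyl oxygen to the carbon bearing the amino group.

What becomes of the two double bonds? C3-C7 drops to a single bond, and C1-O6 drops to a single bond.

What is new in the product? A four-membered ring closes from C3, O6, C1 and C7, with one oxygen and three carbons. C3 now bears the methyl and amino groups on the ring, C1 the hydrogen and hydroxyl group, and C7 two hydrogens. Both C3 and C1 are stereocentres as drawn.

Both barriers count from the separated molecules, at B3LYP-D3(BJ)/def2-SVP in the gas phase, with geometries and harmonic frequencies of that level; in this class two molecules meet at the saddle point. At absolute zero the vibrations still hold energy, the zero-point energy; its change up to the saddle point corrects the electronic barrier. This step's barrier is 36.7 kcal/mol in electronic energy and 37.8 kcal/mol with zero-point energy: a correction of +1.1 kcal/mol.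

Counted over 181 of the class's steps, the correction has a median of +1.0 kcal/mol; the middle four fifths reach from +0.1 kcal/mol to +2.0 kcal/mol; the step told here lies inside that range. With only the electronic barrier of a further step in hand: add 1.0 kcal/mol, keep 1.0 kcal/mol as margin; at least four of five counted steps lay inside. The rule's answer for this step is 37.7 kcal/mol, the calculated barrier 37.8 kcal/mol; they part by 0.1 kcal/mol: inside the margin.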